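Notes to self, starting from the drawing: `O=[S@:6]1[O:4][CH2:5][CH:9]=[CH:2][C@@H:7]1c1ccccn1>>O=[S:6]=[O:4].c1ccc(/[CH:7]=[CH:2]\[CH:9]=[CH2:5])nc1`. On the left, C7 carries a pyridine ring, attached through the carbon next to the ring nitrogen, and S6 carries a doubly bonded oxygen outside the ring. The step drawn here, read from left to right, is a retro-hetero-Diels-Alder loss of sulfur dioxide from a sultine to a diene.

The left side is one molecule, `O=[S@:6]1[O:4][CH2:5][CH:9]=[CH:2][C@@H:7]1c1ccccn1`, with a ring of six atoms: S6, O4, C5, C9, C2 and C7. Its one double bond in that ring is C2-C9, and C5 is a methylene carbon. C7 and S6 are both drawn as stereocentres. The right side is two molecules. One is sulfur dioxide, `O=[S:6]=[O:4]`, made up of S6, O4 and the oxygen outside the ring. The other is the diene `[CH2:5]=[CH:9]/[CH:2]=[CH:7]\c1ccccn1`, a chain of C7, C2, C9 and C5 with the pyridine ring on C7 and a methylene end at C5.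

Two bonds break: C7-S6 and C5-O4. No two atoms are joined on the right that were unjoined on the left; the new bonds are new double bonds between neighbours. O4-S6 rises to a double bond. C7-C2 rises to a double bond, C9-C5 rises to a double bond, and C2-C9 drops to a single bond. Across C7-C2 on the right, the pyridine ring and C9 are drawn cis.

Both reaction energies are taken between the separate, relaxed molecules of the two sides, the reactant side's energy being taken off the product side's; the class is one in which one molecule becomes two; a single level serves throughout, B3LYP-D3(BJ)/def2-SVP in the gas phase, for geometries and harmonic frequencies too; 298.15 K, every species an ideal gas at 1 atm. In electronic energy the reaction energy is 12.4 kcal/mol, in free energy -3.5 kcal/mol: this step's correction comes to -15.9 kcal/mol. By itself the entropy term is -13.7 kcal/mol: each of the two products has translation and rotation of its own, where the one reactant had a single share; the rest of the correction, -2.2 kcal/mol, is zero-point energy and thermal enthalpy. Across all classes, over 8,144 computed steps in which one molecule becomes two (none larger than 24 non-hydrogen atoms), the corrections centre on a median of -15.1 kcal/mol, with four in five between -17.1 kcal/mol and -13.3 kcal/mol; a step of an unknown class can go by this: take 15.1 kcal/mol off its electronic reaction energy, give or take 2.0 kcal/mol. That margin comes from the steps counted, most of which lose a small molecule, and does not hold for every class: many steps that split a molecule take off about 18 kcal/mol. Narrowed to this class (326 counted steps) the median correction is -16.3 kcal/mol and four in five fall between -17.0 kcal/mol and -15.7 kcal/mol; this step lies inside that range. To estimate the reaction energy in free energy of a further step of this class, take 16.3 kcal/mol off its electronic reaction energy and allow 0.7 kcal/mol, as far as that range reaches from the median; such a margin covers the correction alone and says nothing of how accurate either reaction energy is. Worked on this step, the rule by the count of molecules gives -2.7 kcal/mol; computed: -3.5 kcal/mol; 0.8 kcal/mol apart, inside the count's margin of 2.0 kcal/mol. With the class known, 12.4 kcal/mol less 16.3 kcal/mol comes to -3.9 kcal/mol, which leaves 0.4 kcal/mol to the computed -3.5 kcal/mol, inside the class's margin of 0.7 kcal/mol; here the class's rule comes nearer. A basis as small as def2-SVP describes oxidised sulfur poorly. On the same geometries the more reliable ωB97M-V/def2-TZVP gives this step an electronic reaction energy of +8.3 kcal/mol.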